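Let us start with what the forecaster has on the board and what it lacks. It has the two drawn structures, `C=[C:7]([NH:8]N)/[C:2](C)=[CH:9]\C` going to `C=C1[C-](C)[C@@H](C)[N@@H+]1N`, the bonds that change, and the question. It has no energy, no geometry, no bond order.

What do the drawings say by themselves? N8 sits on C7, C7 is joined to C2, and C2 is double-bonded to C9. N8-C9 forms, and that closes a ring of four atoms. In the product N8 carries a formal positive charge and C2 a formal negative one, while the methylene group on C7 stays outside the ring. No bond is drawn as broken.

From there the forecaster reasoned that the inner hydrazine nitrogen would have to attack an alkene carbon with nothing to activate it. It thought that the negative charge on C2 would find only weak support from the neighbouring exocyclic double bond, and that the methyl group on C2 would work against it. The forecaster argued that a four-membered ring should force a poor approach of the nitrogen lone pair. With no surroundings to ease the separated charges, the product was expected to lie high above the reactant. The forecaster concluded that the barrier should exceed that of an ordinary amine addition to an activated alkene. It reasoned that such a costly product should pull the transition state toward the product side, so the new bond was expected to be close to its final length there.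

Now we turn to the calculation, geometry first. The saddle point shows N8-C9 at 1.87 Å at the transition state, and the ring once closed has N8-C9 at 1.54 Å at the product end of the path. A word on definitions: the bond orders are of Wiberg's kind, in the IAO basis and the charges are IAO charges. The calculation gives an N8-C9 bond order of 0.57 at the transition state, beside a C2-C9 bond order of 1.21 and a C7-C2 bond order of 1.30. On the new bond, N8-C9 has covered 64% of the way to its product bond order. For the charges we find -0.25 e on N8 at the reactant end of the path and -0.13 e on C9. At the saddle point the calculation gives -0.10 e on N8 at the transition state and 0.03 e on C9. As for the course of the path, the path has a single stage.

Then the energies, and our convention for them: what follows is electronic energy at B3LYP-D3(BJ)/def2-SVP in the gas phase wherever nothing else is named, with each barrier counted from the minimum at the reactant end of the path. For the ring closure the calculation gives a reaction energy of 53.1 kcal/mol in electronic energy between the minima at the two ends of the path at B3LYP-D3(BJ)/def2-SVP in the gas phase. How high is the climb? Across the functionals, the same saddle point gives a barrier in electronic energy above the minimum at the reactant end of the path in the gas phase of 68.3 kcal/mol at M06-2X/def2-TZVP, 67.1 kcal/mol at ωB97M-V/def2-TZVP and 65.5 kcal/mol at B3LYP-D3(BJ)/def2-SVP.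

We go through the guesses one at a time. On the distance: the blind forecast of 1.85 Å for N8-C9 at the transition state came out 0.02 Å too short, which counts as a hit. On where the saddle point lies: the blind forecast that the transition state would be late holds: the transition state is late. On the height: the blind forecast of 45.0 kcal/mol for the barrier in electronic energy above the minimum at the reactant end of the path at B3LYP-D3(BJ)/def2-SVP in the gas phase came out 20.5 kcal/mol too low.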